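Let us put the reaction on the board: `CC(C)[C:7]#[N+:4][O-:5].C[C:1](C)=[CH2:2]>>CC(C)[C:7]1=[N:4][O:5][CH2:2][C:1]1(C)C`. On the left-hand molecule, C7 carries an isopropyl group and is joined to N4 by a triple bond as drawn; N4 bears a formal positive charge, and O5, at the end of the chain, a formal negative charge. On the right-hand molecule, C1 carries two methyl groups, and C2 is a methylene end with two hydrogens. In the product as drawn, the carbon with the isopropyl group is joined to the carbon with the two methyl groups, and O5 is joined to the methylene end.

As drawn, from left to right, this step is a 1,3-dipolar cycloaddition of a nitrile oxide to an alkene.

Reading across the arrow, C7-C1 is a new bond and O5-C2 is a new bond. C1-C2 drops to a single bond, and C7-N4 is drawn as a double bond on the right. The product holds a ring of five atoms: C7, N4, O5, C2 and C1.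

The saddle point and the minima on both sides were optimised at B3LYP-D3(BJ)/def2-SVP in the gas phase. At that saddle point the reacting atoms form a ring of five atoms. Every other level we take up is a single point on those geometries.

So what do we want to know? How high does the saddle point stand above the separated molecules? How much energy separates the two sides of the arrow? And how far do those two numbers differ from level to level?

Barriers are counted from the separated molecules; unless something else is named they are given in electronic energy, in the gas phase, at B3LYP-D3(BJ)/def2-SVP. Starting from the optimised structures, the calculation gives a barrier of 12.8 kcal/mol in electronic energy above the separated molecules at B3LYP-D3(BJ)/def2-SVP in the gas phase. The step as a whole has a reaction energy in electronic energy between the separate, relaxed molecules of the two sides at B3LYP-D3(BJ)/def2-SVP in the gas phase that comes to -39.3 kcal/mol.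

We now take the other levels one after another.

As a single point, the first of these yields a barrier of 19.6 kcal/mol in electronic energy above the separated molecules at B3LYP/6-31G(d)//B3LYP-D3(BJ)/def2-SVP in the gas phase. Between the two sides of the arrow we have a reaction energy in electronic energy between the separate, relaxed molecules of the two sides at B3LYP/6-31G(d)//B3LYP-D3(BJ)/def2-SVP in the gas phase that comes to -34.2 kcal/mol. Going from B3LYP-D3(BJ)/def2-SVP to B3LYP/6-31G(d)//B3LYP-D3(BJ)/def2-SVP, in electronic energy in the gas phase, raises the barrier, counted from the separated molecules, by 6.8 kcal/mol.

Now the next level. The saddle point has a barrier of 13.2 kcal/mol in electronic energy above the separated molecules at PBE0-D3(BJ)/def2-SVP//B3LYP-D3(BJ)/def2-SVP in the gas phase. For the two sides we find a reaction energy in electronic energy between the separate, relaxed molecules of the two sides at PBE0-D3(BJ)/def2-SVP//B3LYP-D3(BJ)/def2-SVP in the gas phase that comes to -45.6 kcal/mol. Going from B3LYP-D3(BJ)/def2-SVP to PBE0-D3(BJ)/def2-SVP//B3LYP-D3(BJ)/def2-SVP, in electronic energy in the gas phase, moves the barrier, counted from the separated molecules, by 0.4 kcal/mol, which counts as about the same.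

One level remains. The saddle point comes out with a barrier of 16.4 kcal/mol in electronic energy above the separated molecules at ωB97X-D/def2-SVP//B3LYP-D3(BJ)/def2-SVP in the gas phase. The two sides of the arrow have a reaction energy in electronic energy between the separate, relaxed molecules of the two sides at ωB97X-D/def2-SVP//B3LYP-D3(BJ)/def2-SVP in the gas phase that comes to -46.0 kcal/mol. Going from B3LYP-D3(BJ)/def2-SVP to ωB97X-D/def2-SVP//B3LYP-D3(BJ)/def2-SVP, in electronic energy in the gas phase, raises the barrier, counted from the separated molecules, by 3.6 kcal/mol.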